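The forecaster thought first that both molecules were simple and unactivated. I write the step out as drawn: `CC[N+:2](=[CH2:6])[O-:4].C/[CH:3]=[CH:9]/C>>CC[N:2]1[CH2:6][C@@H:3](C)[C@H:9](C)[O:4]1`. The step drawn here, read from left to right, is a 1,3-dipolar cycloaddition of a nitrone to an alkene. Partner A is `[CH2:6]=[N+:2]([O-:4])CC`, which bears N2, O4 and C6, and partner B is `C/[CH:3]=[CH:9]/C`, which bears C3 and C9.

I read the drawing and commit to it. Two bonds form, C6-C3 and O4-C9. C6-N2 drops to a single bond. C3-C9 drops to a single bond. I walk round the new ring: N2, C6, C3, C9, O4. That makes five atoms. An ethyl group stays on N2, and C3 and C9 each bear a methyl group.

Now I follow the forecaster toward a barrier. The forecaster reasoned that the two frontier pairings would be roughly balanced. It reasoned that neither pairing would dominate. The forecaster expected a moderate electronic barrier from that balance. It argued that bringing two molecules together should add an entropic penalty on top.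

Next I take the lengths. The forecaster judged that carbon-carbon bond formation would run ahead of the oxygen end. It mistook C6, the unsubstituted methylene end, for the more nucleophilic terminus, which in a nitrone is the oxygen. It expected the methyl group on C9 to add hindrance at the oxygen end. The forecaster concluded that C6-C3 would be the shorter forming bond at the saddle point and O4-C9 the longer one.

Then I take the look of the saddle point. The forecaster reasoned that both forming bonds would still be long against their final values. It expected the alkene to keep much of its double bond there. The forecaster concluded that the transition state would be central.

I leave the drawing now and turn to the calculation. I fix the convention for the energies. Unless the sentence names something else, read every energy as free energy (low modes after Grimme, 1 atm) at M06-2X/def2-TZVP on geometries from B3LYP-D3(BJ)/def2-SVP in the gas phase and every barrier as measured from the separated molecules.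

I start with the shape of the path. The path has a single stage. Across the whole step I get a -16.6 kcal/mol reaction energy at M06-2X/def2-TZVP//B3LYP-D3(BJ)/def2-SVP in the gas phase, in free energy (low modes after Grimme, 1 atm), between the separate, relaxed molecules of the two sides. The climb comes out as a barrier of 28.8 kcal/mol at M06-2X/def2-TZVP//B3LYP-D3(BJ)/def2-SVP in the gas phase, in free energy (low modes after Grimme, 1 atm), above the separated molecules. The blind forecast of 25.0 kcal/mol for the barrier in free energy (low modes after Grimme, 1 atm) above the separated molecules at M06-2X/def2-TZVP//B3LYP-D3(BJ)/def2-SVP in the gas phase proved 3.8 kcal/mol too low.

I look at the orbitals next. The gap from the HOMO of partner A to the LUMO of partner B at B3LYP-D3(BJ)/def2-SVP, 6.8 eV, is larger than the gap from the HOMO of partner B to the LUMO of partner A at B3LYP-D3(BJ)/def2-SVP, 5.9 eV.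

Now I go to the saddle point itself. The computed structure carries a single imaginary frequency of 408i cm-1. I take the carbon-carbon contact and find a C6-C3 distance of 2.14 Å at the transition state. The forecast of 2.15 Å for C6-C3 proved 0.01 Å too long, which counts as a hit. I move to the oxygen end, where the optimised structure has an O4-C9 distance of 2.17 Å. The forecast of 2.35 Å for O4-C9 proved 0.18 Å too long. For scale, I set beside these a C6-C3 distance of 1.55 Å at the product end of the path and an O4-C9 distance of 1.44 Å. I check the motion across the saddle point. C6-C3 makes up 66% of the stretching of the two forming bonds in the imaginary mode, and O4-C9 makes up 34% of the stretching of the two forming bonds in the imaginary mode.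

How far have the electrons moved? Charges are IAO charges and bond orders are Wiberg bond orders in the IAO basis, at B3LYP-D3(BJ)/def2-SVP. Partner B has given up 0.04 e of charge at the transition state, and partner A has taken up 0.04 e of charge at the transition state. For the carbon end of partner A I read -0.27 e on C6 at the reactant end of the path, then -0.19 e on C6 at the transition state. For its oxygen end I read -0.51 e on O4 at the reactant end of the path, then -0.46 e on O4 at the transition state.

How far have the bonds come? I read C6-C3 with a bond order of 0.41 and O4-C9 with a bond order of 0.32. Elsewhere in the ring I read C6-N2 with a bond order of 1.35, C3-C9 with a bond order of 1.49 and N2-O4 with a bond order of 1.21. I put the forming bonds on a scale from reactant to product. C6-C3 has covered 42% of the way to its product bond order, and O4-C9 has covered 34% of the way to its product bond order. The two forming bonds have made 38% of their change in bond order on average. The blind forecast that the transition state would be central does not hold: the saddle point is early.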